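`C(/[C@@H:1](c1c([nH]c(-c2cc3c(cccc3cc2)F)cc1)=O)[CH:4]1[CH2:2][CH2:3][CH2:7][CH2:6][CH2:5]1)=C1\C(NC(=O)O1)=O`

Look first at the saturated carbon ring, C4-C2-C3-C7-C6-C5, for that is the part that moves. Here is the whole molecule: `C(/[C@@H:1](c1c([nH]c(-c2cc3c(cccc3cc2)F)cc1)=O)[CH:4]1[CH2:2][CH2:3][CH2:7][CH2:6][CH2:5]1)=C1\C(NC(=O)O1)=O`

What does this ring do? The motion is a cyclohexane ring moving out of its chair. Now read outward from C4. It carries C1, and C1 carries the pyridone ring and the vinyl arm that ends in the oxazolidinedione, while the naphthalene with its fluorine hangs on the far side of the pyridone. A neural network potential named OrbMol v2 produced both geometries and energies. Where does the group on C4 start? In the chair, C1 on C4 is equatorial. And what are the two ends of this step? The ring starts as a chair and ends as a twist-boat.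

The forecaster, given only the drawing and the motion, judged that the ring itself set most of the cost. Leaving the chair, the forecaster reasoned, meant passing through a half-chair-like region with several ring bonds forced towards eclipsing and the angles opening, while C2, C3, C7, C6 and C5 carried only hydrogens. The forecaster therefore began from the values of the plain ring. The group on C4 was thought to add a little to the climb if the flattening came near C4, tightening its torsions and worsening its gauche contacts with C2 and C5, though the forecaster allowed that rotation about the C4-C1 bond relieved much of this. In the twist-boat, the forecaster pictured C4 on a roughly isoclinal site, where the branched group lost a little comfort without any severe clash. The forecaster set aside the distant naphthalene and fluorine, and thought weak contact between the ring and the pyridone could shift things slightly either way. The forecaster thus kept the end point near the parent value and raised the barrier slightly.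

What did the calculation find? Barriers count from the starting form, as gas-phase electronic energy. The ring then makes a climb of 11.3 kcal/mol to the saddle point. The path started from a single starting conformer. The guess for the barrier, 10.9 kcal/mol, proved 0.4 kcal/mol too low. The second minimum sits 6.0 kcal/mol above the first. On end minus start the forecaster offered 5.8 kcal/mol, which is 0.2 kcal/mol too low. The same profile gives 5.3 kcal/mol for the reverse step. The potential approximates ωB97M-V/def2-TZVPD. How far has the ring moved along the way? The ring's puckering amplitude reads 0.60 Å at the saddle, against 0.58 Å in the chair and 0.79 Å in the twist-boat. This is the first leg of a ring inversion; the way on to the other chair was not computed.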